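In the step `C[Si](C)(C)O[C:7]#[C:1][CH2:8][O:6][CH:3]=[CH2:4]>>C[Si](C)(C)O[C:7]([CH2:4][CH:3]=[O:6])=[C:1]=[CH2:8]`, a trimethylsilyloxy group sits on C7, one carbon of the alkyne, and the methylene carbon C8 sits on the other alkyne carbon, C1. C8 carries the ether oxygen O6, and O6 carries a vinyl group whose inner carbon is C3 and whose terminal methylene carbon is C4. The reactant is thus an ether with two unsaturated arms: one ends at C4, the other at C7. Counting along the chain from C4 through C3, O6, C8 and C1 leads to C7, so these two carbons stand at the ends of one run of atoms, with O6-C8 at its middle.

The product shows what has to happen to that run. C4 is bonded to C7 there, so C4-C7 forms. O6 has parted from C8, so O6-C8 breaks. One bond forms and one breaks, and the remaining changes are changes of bond order. On the oxygen arm, C3-O6 rises to a double bond and C4-C3 drops to a single bond. This arm is now an aldehyde, with C3 as the carbonyl carbon and C4 as the methylene carbon beside it. On the alkyne arm, C8-C1 rises to a double bond and C1-C7 drops to a double bond. The three carbons C8, C1 and C7 now make up an allene, with C8 as its terminal methylene carbon and C1 as its middle carbon. C7 carries the silyloxy group in both structures, and in the product it also carries the new side chain through C4. The silicon atom and its three methyl groups take part in none of these bond changes. At the transition state of this step, the reacting atoms C4, C3, O6, C8, C1 and C7 form a ring of six atoms.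

No structure was relaxed in a solvent: each number there rests on single points at the gas-phase geometries and is set against the gas phase; energies are electronic, at B3LYP-D3(BJ)/def2-SVP, the barrier counted from the minimum at the reactant end of the path; 0.5 kcal/mol or less counts as about the same. The calculation gives this step a barrier of 26.8 kcal/mol in the gas phase. In acetonitrile the conductor-like model lowers the barrier by 0.6 kcal/mol and SMD lowers it by 1.0 kcal/mol. In toluene the conductor-like model lowers the barrier by 0.4 kcal/mol and SMD lowers it by 0.9 kcal/mol: the first counts as about the same as in the gas phase. Acetonitrile and toluene leave the barrier about where the other does, 0.2 kcal/mol apart, both in the conductor-like model. The charges are IAO charges. The labelled atoms are C1, C3, C4, C7, C8 and O6, the run of atoms from the vinyl terminus to the silyloxy-bearing alkyne carbon, and at them C4-C7 forms, O6-C8 breaks, C3-O6 and C8-C1 rise to double bonds, C4-C3 drops to a single bond and C1-C7 drops to a double bond. At the transition state the labelled atoms bear 0.16 e more charge, signs aside, than at the reactant end of the path. Of every 100 steps computed alike whose labelled atoms bear over 0.10 e more charge, signs aside, at the transition state, acetonitrile in the conductor-like model lowers the barrier in 64, leaves it about the same in 20 and raises it in 16: this step is one of the 64 with the lower barrier; in SMD acetonitrile lowers this step's barrier.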